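The bonds that have to be made and broken are read from the reaction as drawn: `O=c1o[cH:9][cH:8][cH:1][cH:7]1.N#C/[CH:5]=[CH:6]/Cl>>N#C[C@H:5]1[C@@H:7]2C(=O)O[C@@H:9]([CH:8]=[CH:1]2)[C@@H:6]1Cl`. The step drawn here, read from left to right, is a Diels-Alder reaction of a 2-pyrone with an alkene. Two bonds are new on the product side, C7-C5 and C9-C6, and no pair of bonded atoms in either reactant comes apart. The left-hand molecule is the pyrone, a six-membered ring holding one oxygen and five carbons, one of them a carbonyl carbon. C7 is the ring carbon joined to the carbonyl carbon, C9 is the ring carbon joined to the ring oxygen, and C1 and C8 lie between them. The partner is an alkene of two carbons, each with one hydrogen: C5 bears the cyano group and C6 bears the chlorine. With localised bonds written into the pyrone, C7-C1 drops to a single bond, C8-C9 drops to a single bond, and C1-C8 rises to a double bond. C5-C6 drops to a single bond as well. The product is one molecule, a bridged lactone with C7 and C9 as its bridgeheads. Three links join these two atoms: the carbonyl carbon with the ring oxygen, C1 with C8, and C5 with C6. The ring closed in the product is all carbon and has six members. It runs through C7, C5, C6, C9, C8 and C1. The two levels differ in how the energy is computed, not in the structures: the geometries are those of B3LYP-D3(BJ)/def2-SVP; by reaction energy is meant the difference between the separate, relaxed molecules of the two sides; electronic energies in the gas phase are used throughout. This step's reaction energy is -21.8 kcal/mol at B3LYP-D3(BJ)/def2-SVP and -15.8 kcal/mol at B3LYP-D3(BJ)/def2-TZVP: a shift of +6.0 kcal/mol. Within the class, over 317 counted steps, shifts run from +6.2 kcal/mol to +8.4 kcal/mol in eight cases of ten, with a median of +7.0 kcal/mol; among those counted, this step lies under that span. For a further step in this class, the class's rule gives that step's reaction energy at B3LYP-D3(BJ)/def2-TZVP as the one at B3LYP-D3(BJ)/def2-SVP plus 7.0 kcal/mol, allowing 1.4 kcal/mol, that span's farthest reach from its median; that margin is on the change of level alone. Applied to this step, the rule turns -21.8 kcal/mol into -14.8 kcal/mol (plus 7.0 kcal/mol); the value computed at B3LYP-D3(BJ)/def2-TZVP is -15.8 kcal/mol, 1.0 kcal/mol away, inside the margin; since the margin is the span's longer side, a step beyond the end nearer the median can still lie inside it. This step's reaction energy is better taken from ωB97M-V/def2-TZVP, which on the same geometries gives -27.8 kcal/mol.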